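Two bonds have to be made in `O=[C:6]=[CH2:9].C[C:1]#[C:3]C(F)F>>C[C:1]1=[C:3](C(F)F)[C:6](=O)[CH2:9]1`: C9-C1 and C6-C3. No bond has to be broken outright. The double bond C9-C6 of the ketene drops to a single bond. C3-C1 is drawn as a triple bond in the alkyne and as a double bond in the product. As drawn, from left to right, this step is a [2+2] cycloaddition of a ketene with an alkyne to a cyclobutenone.

The ketene `[CH2:9]=[C:6]=O` offers two carbon atoms: C6, which bears the oxygen, and C9, the methylene end. The alkyne `C[C:1]#[C:3]C(F)F` also offers two: C1, which bears the methyl group, and C3, which bears the difluoromethyl group. As drawn, C9 is joined to C1 and C6 to C3, so the carbonyl carbon C6 stands next to the carbon with the difluoromethyl group. The product `CC1=C(C(F)F)C(=O)C1` holds a four-membered ring with a carbonyl group, a double bond and a methylene group. What the structures leave open is the course of the path. By bond order is meant the Wiberg bond order in the IAO basis, by charge the IAO charge. Energies are given in electronic energy at B3LYP-D3(BJ)/def2-SVP in the gas phase, unless something else is named, and a barrier is counted from the complex of the two partners.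

In the calculation, the distances to look at are those of C9 to C1 and of C6 to C3: 2% into the stretch of the path in which the bonds change, the electronic energy at B3LYP-D3(BJ)/def2-SVP in the gas phase stands at 13.7 kcal/mol above the complex of the two partners; C9-C1 is 2.94 Å long (bond order 0.02), C6-C3 is 2.32 Å long (0.10). The atoms C1 and C3 are bonded to each other in every structure as drawn.

Where does the transition state lie? The transition state comes at 41% of the stretch of the path in which the bonds change. How high is the barrier? The calculation gives a barrier in electronic energy above the complex of the two partners at B3LYP-D3(BJ)/def2-SVP in the gas phase that comes to 25.5 kcal/mol. Beside it stands a barrier in electronic energy above the complex of the two partners at ωB97M-V/def2-TZVP//B3LYP-D3(BJ)/def2-SVP in the gas phase that comes to 31.6 kcal/mol. How far have the two forming bonds come at that saddle point? The two forming bonds have made 45% of their change in bond order at the transition state, on average: by that measure (under 40% early, over 60% late) it is central; where it lies on the way, in per cent of the stretch, is another measure. Which of the two has come further there? At the transition state, C9-C1 is less advanced than C6-C3.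

Do the two new bonds change together or one after the other? Along the path C9-C1 lags behind C6-C3. At which point does each of them reach the middle of its change? C6-C3 reaches half of its change at 32% of the stretch of the path in which the bonds change, and C9-C1 reaches half of its change at 58% of that stretch. The path runs in one stage.

Attention now turns to C9 and C1 and to C6 and C3: 74% into the stretch of the path in which the bonds change, the electronic energy at B3LYP-D3(BJ)/def2-SVP in the gas phase stands at 12.3 kcal/mol above the complex of the two partners; C9-C1 is 2.11 Å long (bond order 0.72), C6-C3 is 1.51 Å long (0.92). The point at 74% of that stretch is not the path's end: its energy stands 51.5 kcal/mol above the minimum at the product end of the path. The step has a -39.2 kcal/mol reaction energy in electronic energy between the minima at the two ends of the path at B3LYP-D3(BJ)/def2-SVP in the gas phase.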